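`F[C:11]1=[CH:8][CH2:5][CH:6]=[CH:10][CH2:4]1>>F[c:11]1[cH:8][cH:5][cH:6][cH:10][cH:4]1.[H][H]`

`Brc1ccc([C:11]2=[CH:8][CH2:5][CH:6]=[CH:10][CH2:4]2)cc1>>Brc1ccc(-[c:11]2[cH:8][cH:5][cH:6][cH:10][cH:4]2)cc1.[H][H]`

Each of the two reactions drawn here, read from left to right, is a loss of dihydrogen from a cyclohexa-1,4-diene to an arene.

The fluoro member and the 4-bromophenyl member share one ring and one set of reacting atoms. The six carbons run C11, C8, C5, C6, C10, C4 and back to C11, with double bonds drawn at C8-C11 and C10-C6. Two ring carbons are saturated and stand opposite each other: C5, which carries H5, and C4, which carries H4. Each of them also has a second hydrogen that stays on it. In both reactions H5-C5 breaks, C4-H4 breaks and the new bond H5-H4 forms. The ring stays closed, with all six carbons still in it.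

The one change is the group on C11. The fluoro member has a fluorine atom there. The 4-bromophenyl member has a phenyl ring joined through one of its carbons, with bromine on the ring carbon opposite that link. C11 has no hydrogen to give up and the group keeps its bond to C11. It sits next to C4, one of the carbons that gives up a hydrogen, and two bonds from C5, by way of C8.

Each reaction gives dihydrogen. The fluoro member gives fluorobenzene, and the 4-bromophenyl member gives a biaryl of two benzene rings, one of them bearing the bromine.

Each structure is the one optimised in the gas phase, and the solvent model is laid on it by a single point; two barriers that lie 1.0 kcal/mol or less apart count as too close to call; all barriers here are electronic energies from one level, B3LYP-D3(BJ)/def2-SVP; either member's barrier starts from the reactant at its lowest located minimum. The fluoro member comes to a barrier of 50.2 kcal/mol in the gas phase, the 4-bromophenyl member to one of 46.0 kcal/mol; the 4-bromophenyl member's is the lower by 4.2 kcal/mol. In a conductor-like polarizable continuum model of toluene the calculation gives 50.1 kcal/mol for the fluoro member and 45.9 kcal/mol for the 4-bromophenyl member; the 4-bromophenyl member's is the lower by 4.2 kcal/mol. The change from the gas phase to the conductor-like model of toluene moves the fluoro member's barrier by -0.1 kcal/mol and the 4-bromophenyl member's by -0.1 kcal/mol; the gap, the 4-bromophenyl member's barrier less the fluoro member's, stays at -4.2 kcal/mol: no move, to the tenth. With 107 pairs of 71 reactions of this class counted, the same change of medium moves a barrier by 0.2 kcal/mol in the median and a pair's gap by 0.1 kcal/mol, sizes without sign; eight of ten gaps move by 0.1 kcal/mol or less; where the gap is called in the gas phase, in 45 pairs, the order holds in the conductor-like model of toluene in 44, turns in none and is too close to call in 1; this pair is among those counted. As for a further pair of this class, the gap in the gas phase carries over to the conductor-like model of toluene as it is, within 0.1 kcal/mol in eight cases of ten; the barriers themselves move at least twice as far: 0.2 kcal/mol in the median against 0.1 kcal/mol; how true the continuum model is lies outside these numbers. For this pair the gap's move is 0.0 kcal/mol: within the 0.1 kcal/mol of eight in ten; and the order stands: the lower barrier is the 4-bromophenyl member's in the gas phase and in the conductor-like model of toluene.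

How often such an estimate holds was counted on some computed cases of the class; for further cases it may hold less often.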